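The question is how high the barrier of the step `N#CC[C@@H:2]1[CH:9]=[CH:1][S:3]1>>N#CC/[CH:2]=[CH:9]/[CH:1]=[S:3]` stands at each of four levels of theory, and what each change of level does to it.

S3-C2 has to break, and it is the one bond that is lost; nothing forms between atoms that were unbonded. S3-C1 rises to a double bond. C9-C2 rises to a double bond as well, and C1-C9 drops to a single bond. As drawn, the reactant is a four-membered ring of S3, C1, C9 and C2. C2 is the ring carbon that carries the cyanomethyl group, and C1 is the ring carbon that holds the double bond to C9. In the product S3 is bonded to C1 alone, and C1-C9 stands between the two double bonds of an open chain. As drawn, from left to right, this step is a four-electron ring opening of a 2H-thiete.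

The saddle point of this step and the minima on both sides were optimised at B3LYP-D3(BJ)/def2-SVP. The levels B3LYP/def2-SVP, PBE0-D3(BJ)/def2-SVP and M06-2X/def2-TZVP are single points on those geometries. Two things are open. What does each change of level do to the barrier, and what does the barrier then come to at each level?

The level is B3LYP-D3(BJ)/def2-SVP in the gas phase and the energies are given in electronic energy, unless something else is named; a barrier is counted from the reactant at its lowest located minimum.

Take the dispersion term first. At B3LYP-D3(BJ)/def2-SVP, in electronic energy, the D3(BJ) dispersion term moves the barrier, counted from the reactant at its lowest located minimum, by 0.3 kcal/mol, which counts as about the same. What does PBE0-D3(BJ)/def2-SVP do, on the same basis set? In electronic energy in the gas phase, the change from B3LYP-D3(BJ)/def2-SVP to PBE0-D3(BJ)/def2-SVP//B3LYP-D3(BJ)/def2-SVP raises the barrier, counted from the reactant at its lowest located minimum, by 3.6 kcal/mol. And what does M06-2X/def2-TZVP do, with its own basis set? In electronic energy in the gas phase, the change from B3LYP-D3(BJ)/def2-SVP to M06-2X/def2-TZVP//B3LYP-D3(BJ)/def2-SVP raises the barrier, counted from the reactant at its lowest located minimum, by 5.9 kcal/mol.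

Now the barriers themselves, in the same order of levels, beginning with the level of the geometry. The opening of the ring has a barrier in electronic energy above the reactant at its lowest located minimum at B3LYP-D3(BJ)/def2-SVP in the gas phase that comes to 23.2 kcal/mol. Beside it stands a barrier in electronic energy above the reactant at its lowest located minimum at B3LYP/def2-SVP//B3LYP-D3(BJ)/def2-SVP in the gas phase that comes to 22.9 kcal/mol. Next comes a barrier in electronic energy above the reactant at its lowest located minimum at PBE0-D3(BJ)/def2-SVP//B3LYP-D3(BJ)/def2-SVP in the gas phase that comes to 26.8 kcal/mol. The series closes with a barrier in electronic energy above the reactant at its lowest located minimum at M06-2X/def2-TZVP//B3LYP-D3(BJ)/def2-SVP in the gas phase that comes to 29.1 kcal/mol.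

What separates the ring and the open chain in energy? The step comes with a reaction energy of -8.7 kcal/mol in electronic energy between the separate, relaxed molecules of the two sides at B3LYP-D3(BJ)/def2-SVP in the gas phase. Beside it stands a reaction energy of -9.9 kcal/mol in electronic energy between the separate, relaxed molecules of the two sides at B3LYP/def2-SVP//B3LYP-D3(BJ)/def2-SVP in the gas phase. Next comes a reaction energy of -3.7 kcal/mol in electronic energy between the separate, relaxed molecules of the two sides at PBE0-D3(BJ)/def2-SVP//B3LYP-D3(BJ)/def2-SVP in the gas phase. The series closes with a reaction energy of -4.1 kcal/mol in electronic energy between the separate, relaxed molecules of the two sides at M06-2X/def2-TZVP//B3LYP-D3(BJ)/def2-SVP in the gas phase.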